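`C[Si](C)(C)[c:4]1c(=O)o[cH:6][cH:7][cH:8]1.FC(F)[C:9]#[CH:2]>>C[Si](C)(C)[C@:4]12C(=O)O[C@H:6]([CH:7]=[CH:8]1)[C:9](C(F)F)=[CH:2]2`

`C[Si](C)(C)[c:4]1c(=O)o[cH:6][cH:7][cH:8]1.[CH:2]#[CH:9]>>C[Si](C)(C)[C@:4]12C(=O)O[C@H:6]([CH:7]=[CH:8]1)[CH:9]=[CH:2]2`

The two reactions drawn here belong to one class: read from left to right, each is a Diels-Alder reaction of a 2-pyrone with an alkyne.

One group separates the two structures: the difluoromethyl member carries a difluoromethyl group on C9 of the alkyne, and the hydrogen member carries a hydrogen atom at that position. C9 is itself a reacting atom, and the group is attached to it directly. Everything else in the two drawings is common to both members. The pyrone in each is a six-membered ring with one ring oxygen atom and a lactone carbonyl group. Its trimethylsilyl group stands on C4, the ring carbon next to the carbonyl carbon. C6 is the ring carbon bonded to the ring oxygen, and C7 and C8 link C6 to C4. The alkyne is a terminal alkyne in the difluoromethyl member and ethyne in the hydrogen member, and C2 bears a hydrogen atom in both.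

In both reactions two bonds form: C4-C2 and C6-C9. Within the pyrone, C4-C8 and C7-C6 drop to single bonds and C8-C7 rises to a double bond. C2-C9 is a triple bond in the alkyne and a double bond in the product. Each product is a bridged bicyclic lactone with C4 and C6 as bridgeheads. Three two-atom bridges join them: C8 with C7, C2 with C9, and the carbonyl carbon with the ring oxygen. The trimethylsilyl group remains on C4.

Which barrier is the lower is said only for gaps over 1.0 kcal/mol; the energies at both levels rest on the geometries optimised at B3LYP-D3(BJ)/def2-SVP; the two barriers have the same kind of zero: the separated molecules; the barriers are given in electronic energy, in the gas phase.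

The difluoromethyl member comes to a barrier of 20.9 kcal/mol at M06-2X/def2-TZVP, the hydrogen member to one of 23.9 kcal/mol, a gap of 3.0 kcal/mol with the difluoromethyl member as the lower.

For the difluoromethyl member the barrier at ωB97M-V/def2-TZVP is 20.3 kcal/mol, for the hydrogen member it is 23.7 kcal/mol: the two lie 3.4 kcal/mol apart, and the difluoromethyl member has the lower barrier.

Set against M06-2X/def2-TZVP, ωB97M-V/def2-TZVP moves the difluoromethyl member's barrier by -0.6 kcal/mol and the hydrogen member's by -0.2 kcal/mol; the hydrogen member's barrier less the difluoromethyl member's makes a gap of +3.0 kcal/mol before the change and of +3.4 kcal/mol after, a move of 0.4 kcal/mol.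

Among 533 counted pairs that 315 reactions of the class form, barriers move by 0.5 kcal/mol in the median, gaps by 0.3 kcal/mol, each taken without its sign; in eight of ten pairs the gap moves by 0.6 kcal/mol at most; the order that is called at M06-2X/def2-TZVP, in 319 pairs, stands at ωB97M-V/def2-TZVP in 273, is turned round in none and is too close to call in 46; this pair is among those counted.

For a further pair of this class, the gap at M06-2X/def2-TZVP stands for the gap at ωB97M-V/def2-TZVP, give or take 0.6 kcal/mol in eight cases of ten; a barrier by itself moves by 0.5 kcal/mol in the median, more than a gap (0.3 kcal/mol) but less than twice as far; the 0.6 kcal/mol comes from the spread of the gaps' moves and says nothing of the error of either level.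

For this pair the gap's move is 0.4 kcal/mol: within the 0.6 kcal/mol that covers eight cases of ten; the pair's order holds: the difluoromethyl member has the lower barrier at M06-2X/def2-TZVP and at ωB97M-V/def2-TZVP.

How often such an estimate holds was counted on some computed cases of the class; for further cases it may hold less often.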